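`C[c:1]1[n:11][cH:3][cH:8][n:4][n:7]1.CO[C:10](C)=[CH2:9]`

The drawing puts a methyl group on C1, one hydrogen on C8, a methoxy group and a methyl group on C10, and two hydrogens on C9: `C[c:1]1[n:11][cH:3][cH:8][n:4][n:7]1.CO[C:10](C)=[CH2:9]>>CO[C@@:10]1(C)[C@:1]2(C)[N:11]=[CH:3][C@@H:8]([N:4]=[N:7]2)[CH2:9]1`. The step drawn here, read from left to right, is a Diels-Alder reaction of an azine with an alkene. The azine `C[c:1]1[n:11][cH:3][cH:8][n:4][n:7]1` is a six-membered ring of three nitrogens and three carbons, running C1, N11, C3, C8, N4, N7 and back to C1. The alkene `[CH2:9]=[C:10](C)OC` has its double bond between C10 and the methylene end C9. The product `CO[C@:10]1(C)[CH2:9][C@H:8]2[CH:3]=[N:11][C@:1]1(C)[N:7]=[N:4]2` is one molecule, a bridged bicycle with C1 and C8 as its bridgeheads, and three bridges of two atoms each run between them: N11 and C3, N7 and N4, C10 and C9. Two bonds are new: C1-C10 and C8-C9. No bond breaks outright. Each of C1-N7, C1-N11, N4-C8 and C3-C8 drops to a single bond. N7-N4 rises to a double bond, and N11-C3 rises to a double bond. C10-C9 drops to a single bond. On the product side, C1 and C10 are neighbours that carry no hydrogen, and C8 and C9 are neighbours that carry three between them. One set of geometries, optimised at B3LYP-D3(BJ)/def2-SVP, serves both levels; all energies are electronic energies in the gas phase; by reaction energy is meant the difference between the separate, relaxed molecules of the two sides. The reaction energy of this step is -6.2 kcal/mol at B3LYP-D3(BJ)/def2-SVP, 0.2 kcal/mol at B3LYP-D3(BJ)/def2-TZVP: a shift of +6.4 kcal/mol; the two levels give the reaction energy opposite signs. Within the class, over 586 counted steps, the same change of level shifts the reaction energy by +6.0 kcal/mol in the median, by +5.1 kcal/mol to +7.5 kcal/mol in eight of ten; this step is among those counted and lies inside that span. As to a further step of the class, the reaction energy at B3LYP-D3(BJ)/def2-TZVP is estimated as the one at B3LYP-D3(BJ)/def2-SVP plus 6.0 kcal/mol, give or take 1.5 kcal/mol, as far as that span reaches from the median; that margin is on the change of level alone. Worked on this step, -6.2 kcal/mol plus 6.0 kcal/mol makes -0.2 kcal/mol; the calculation at B3LYP-D3(BJ)/def2-TZVP has 0.2 kcal/mol; 0.4 kcal/mol apart, inside the margin. For steps of this kind the more reliable ωB97M-V/def2-TZVP puts the reaction energy about 10 kcal/mol lower than B3LYP-D3(BJ)/def2-TZVP does, which would make it about -10 kcal/mol for this step. In electronic energy the step is therefore downhill, not uphill.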